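In `c1csc([C:4]#[N+:8][O-:9])c1.C[C:3](Br)=[CH2:7]>>C[C@:3]1(Br)[C:4](c2cccs2)=[N:8][O:9][CH2:7]1`, a thiophene ring sits on C4, while C3 carries a bromine atom and a methyl group and C7 is a bare methylene end. C4 is drawn with a triple bond to N8, and N8 carries O9. Partner A is `[O-:9][N+:8]#[C:4]c1cccs1`, which bears C4, N8 and O9, and partner B is `[CH2:7]=[C:3](C)Br`, which bears C3 and C7. The step drawn here, read from left to right, is a 1,3-dipolar cycloaddition of a nitrile oxide to an alkene.

Two bonds form, C4-C3 and O9-C7. C3-C7 drops to a single bond, and C4-N8 is drawn as a double bond on the product side. The product holds a ring of five atoms, with bromine and methyl still on C3. Which bond lengths does the saddle point have, and does the path pass through one stage or two? Does one partner hand charge to the other? What does each partner pay in distortion, how high is the barrier, and where does the step end?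

The optimised saddle point, with a single imaginary frequency of 449i cm-1, has lengths of 2.22 Å for C4-C3 and 2.18 Å for O9-C7 at the transition state. The ring of the product has a C4-C3 distance of 1.51 Å at the product end of the path and an O9-C7 distance of 1.43 Å. By bond order is meant the Wiberg bond order in the IAO basis, by charge the IAO charge, at B3LYP-D3(BJ)/def2-SVP. How far have the forming bonds come on that measure? The bond order of C4-C3 at the transition state, 0.30, and that of O9-C7, 0.28, are about the same. The two forming bonds have made 30% of their change in bond order on average at the transition state, and the transition state is early. Within the partners, the saddle point has C4-N8 with a bond order of 2.02 at the transition state, C3-C7 with a bond order of 1.59 and O9-N8 with a bond order of 1.39. The path runs in one stage. As for charge, the saddle point carries a net charge of -0.02 e on partner A at the transition state and a net charge of 0.02 e on partner B at the transition state.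

The energies come next. For these, the setting, unless another is named: free energy (low modes after Grimme, 1 atm), ωB97M-V/def2-TZVP//B3LYP-D3(BJ)/def2-SVP, the gas phase, with a barrier measured from the complex of the two partners. What does it cost, in electronic energy, to bend each partner into shape? The electronic distortion energy of partner A at B3LYP-D3(BJ)/def2-SVP in the gas phase, 20.8 kcal/mol, is larger than that of partner B, 8.1 kcal/mol. Once bent, the partners attract each other, with an electronic interaction energy of -17.6 kcal/mol between the two distorted partners at the transition state at B3LYP-D3(BJ)/def2-SVP in the gas phase. The step itself faces a 22.7 kcal/mol barrier in free energy (low modes after Grimme, 1 atm) above the complex of the two partners at ωB97M-V/def2-TZVP//B3LYP-D3(BJ)/def2-SVP in the gas phase. It ends in the closed ring, with a reaction energy of -37.3 kcal/mol in free energy (low modes after Grimme, 1 atm) between the minima at the two ends of the path at ωB97M-V/def2-TZVP//B3LYP-D3(BJ)/def2-SVP in the gas phase.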